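`C/[N:8]=[N+:7](\C)[N-:3]c1ccc(F)cc1.FC(F)(F)[C:4]#[CH:6]>>C[N:8]1[N:7](C)[N:3](c2ccc(F)cc2)[CH:6]=[C:4]1C(F)(F)F`

`C/[N:8]=[N+:7](\C)[N-:3]c1ccc(F)cc1.C[C:4]#[CH:6]>>C[N:8]1[N:7](C)[N:3](c2ccc(F)cc2)[CH:6]=[C:4]1C`

The two reactions shown share their class: either one, taken from left to right as drawn, is a 1,3-dipolar cycloaddition of an azimine to an alkyne.

Both reactions start from the same azimine, a chain of three nitrogens on the left-hand side. N8 and N7 each carry a methyl group, and N3 carries the fluorophenyl ring. N7 bears the formal plus charge, N3 bears the formal minus charge, and N8-N7 is drawn as a double bond. Its partner on the left-hand side is a terminal alkyne, with a triple bond C4-C6 and a hydrogen on C6.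

The right-hand side of each reaction is a single molecule, built around a five-membered ring of N8, N7, N3, C6 and C4. Two new bonds appear in both reactions: N8-C4 and N3-C6. N8-N7 drops to a single bond. C4-C6, triple on the left-hand side, is drawn as a double bond on the right-hand side. The two formal charges are gone, and every atom of both starting molecules is still present in the ring product.

The one group that changes stands on C4. The trifluoromethyl member has the trifluoromethyl group there, and the methyl member has a methyl group. On the left-hand side this group sits directly on an alkyne carbon whose bonds change. On the right-hand side it sits on the same atom, now a ring carbon bonded to N8 and to C6.

Structures are not part of the comparison: reactants and products are the gas-phase ones in both media; the four reaction energies are electronic energies, computed at B3LYP-D3(BJ)/def2-SVP; a difference of 1.0 kcal/mol or less is too close to call; above that, the lower reaction energy is the more negative or less positive one; right-hand side less left-hand side, taken between the separate, relaxed molecules of the two sides: that is either member's reaction energy.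

The trifluoromethyl member's reaction energy in the gas phase amounts to -62.3 kcal/mol, the methyl member's to -54.3 kcal/mol: a difference of 8.0 kcal/mol, and the trifluoromethyl member lies lower.

For the reaction energy in a conductor-like polarizable continuum model of toluene the calculation returns -60.1 kcal/mol for the trifluoromethyl member and -51.7 kcal/mol for the methyl member; the two differ by 8.4 kcal/mol, with the trifluoromethyl member the lower.

Subtracting the trifluoromethyl member's reaction energy from the methyl member's gives the energy of a formal exchange: the methyl member's reaction forwards, the trifluoromethyl member's backwards.

Between the gas phase and the conductor-like model of toluene the shifts in reaction energy are +2.2 kcal/mol for the trifluoromethyl member, +2.6 kcal/mol for the methyl member; the difference was +8.0 kcal/mol and becomes +8.4 kcal/mol: a change of 0.4 kcal/mol.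

Within the class (570 counted pairs from 377 reactions), a reaction energy shifts by 3.7 kcal/mol in the median, a difference by 0.8 kcal/mol (sizes only); eight in ten differences change by 1.7 kcal/mol at most; 447 pairs can be ranked in the gas phase, and in the conductor-like model of toluene the ranking is unchanged in 423, reversed in none and lost, as too close, in 24; this pair was itself counted.

If a further pair from the class is to be judged, the difference in the gas phase serves as the estimate in the conductor-like model of toluene, to within 1.7 kcal/mol eight times out of ten; of the 447 ranked pairs the ranking survives in 423; single reaction energies are shifted at least twice as much, 3.7 kcal/mol against 0.8 kcal/mol in the median; the counts compare one setting with the other and give no verdict on the continuum model.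

The rule, applied to this pair, misses by 0.4 kcal/mol, within the 1.7 kcal/mol allowed; the trifluoromethyl member stays the lower member, in the gas phase and in the conductor-like model of toluene.

How often such an estimate holds was counted on some computed cases of the class; for further cases it may hold less often.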